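Look at the groups around the reacting atoms in the step as drawn: `[C@H](C)(n1c2c(c(c1C)C(=O)NCc1c(C)cc(C)[nH]c1=O)cccc2)[c:4]1[cH:9]n(nc1)C.[CH3:1]>>C(NCc1c(=O)[nH]c(cc1C)C)(c1c(C)n(c2c1cccc2)[C@@H]([C:4]1[C@@H:9]([CH3:1])N(C)N=C1)C)=O`. The step is an addition of a small carbon radical to a carbon of a five-membered aromatic ring. What sits where? The ring is five-membered, with two adjacent nitrogens. C9 carries one hydrogen and stands next to the ring nitrogen that bears a methyl group. C4, the other neighbour of C9, carries the side chain: a carbon with a methyl group, a hydrogen and the nitrogen of an indole unit. Beyond the indole, the substrate has an amide linked to a methylated pyridone ring; neither group is bonded to a reacting atom. And the methyl radical? It brings one carbon, C1, with its three hydrogens.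

Which bonds change? C9-C1 forms, and nothing breaks as drawn. The ring bond C4-C9 becomes a single bond. In the product, C9 carries both its hydrogen and the new methyl group, and C4 is drawn as the radical centre.

So you have two questions about the transition state. How close is C1 to C9 there, and how much has the ring bond stretched? Take the new bond: the computation gives C9-C1 measuring 2.18 Å in the transition structure, and a C9-C1 distance of 1.53 Å in the path's last minimum. And the ring bond? The three structures carry a C4-C9 distance of 1.38 Å at the path's start, a C4-C9 distance of 1.41 Å at the saddle and a C4-C9 distance of 1.50 Å at the path's end.

Now to the energies. Gas-phase electronic energy is meant, counted from the separate molecules. The source of structures and energies is OrbMol v2, a neural network potential. How high is the climb? This step has an 8.1 kcal/mol barrier. Where does the step finish? The two sides are separated by a reaction energy of -19.7 kcal/mol, between the separate, relaxed molecules of the two sides. The path began from one initial conformer. The potential approximates ωB97M-V with def2-TZVPD. To match DFT on similar steps, the energy of the separated reactants was raised by four tenths of a kcal/mol.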